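The problem is the rearrangement `O=[C:5]1[CH2:3]O[C:6]12C[O:2]2>>O=[C:5]1[O:2]C[C@:6]12O[CH2:3]2`, in which one molecule gives one molecule. How high is the barrier, and where between the two sides does the transition state stand? The convention for the answer is this: unless something else is named, an energy here is an electronic energy at ωB97X-D3/def2-TZVP in the gas phase, and a barrier is counted from the reactant as the data set optimised it. Bond orders, charges and any energy named at B3LYP-D3(BJ)/def2-SVP are ours, on the geometries of the data set of Grambow, Pattanaik and Green; the energies at ωB97X-D3/def2-TZVP are that set's own; it checked that the motion of the imaginary mode fits the bonds that change, and it reports no path followed down from the saddle point. The data set lists this step in the opposite direction: the side told here as the reactant is the one that it lists as the product, and the barrier told here is counted from the data set's own energies of the saddle point and of that side.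

What is there to begin with? The reactant `O=[C:5]1[CH2:3]O[C:6]12C[O:2]2` is a spiro compound. C6 belongs to two rings: a ring of four atoms that holds the carbonyl carbon C5, the methylene carbon C3 and a ring oxygen, and a ring of three atoms that holds O2 and a second methylene group.

Which bonds change? C5-C3 breaks and O2-C6 breaks. C6-C3 forms and C5-O2 forms. In the product `O=[C:5]1[O:2]C[C@@:6]12[CH2:3]O2`, C5 sits between its carbonyl oxygen and O2, and C3 closes a ring of three atoms with C6 and the old ring oxygen. C5 and C6 are bonded to each other on both sides, so two groups on neighbouring carbons trade places.

What kind of transition state does that call for? The four reacting atoms C5, C3, C6 and O2 form a ring of four atoms.

What would one say from the structures alone? The forecaster pictured a four-centre exchange in which O2 attacks the carbonyl carbon while the bond to C3 loosens. It reasoned that this would give the transition state some separation of charge, which the oxygen atoms could support. The forecaster thought that the overlap inside the small rings would be poor and that the gas phase would offer no help for separated charge, so it expected a costly step. Both breaking bonds should be stretched but not severed, in the forecaster's view, and it expected the carbon-oxygen bond to be the shorter in absolute length.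

How high is the barrier? The calculation gives a 65.0 kcal/mol barrier in electronic energy at ωB97X-D3/def2-TZVP in the gas phase (above the reactant as the data set optimised it). On this height: the blind forecast of 36.0 kcal/mol for the barrier in electronic energy at ωB97X-D3/def2-TZVP in the gas phase (above the reactant as the data set optimised it) was 29.0 kcal/mol too low.

How do the two sides compare in energy? The calculation gives a reaction energy in electronic energy at ωB97X-D3/def2-TZVP in the gas phase (between the two sides as the data set optimised them) that comes to -16.0 kcal/mol. For the way back it gives a reverse barrier in electronic energy at ωB97X-D3/def2-TZVP in the gas phase (above the product as the data set optimised it) that comes to 81.0 kcal/mol.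

How long are the two breaking bonds at the saddle point? The reactant has C5-C3 measuring 1.53 Å in the reactant as the data set optimised it and O2-C6 measuring 1.38 Å. The calculated saddle point shows C5-C3 at 1.65 Å and O2-C6 at 1.98 Å and C6-C3 at 1.90 Å and C5-O2 at 1.53 Å at the transition state. On the carbon-carbon bond: the forecast of 2.05 Å for C5-C3 was 0.40 Å too long. On the carbon-oxygen bond: the forecast of 1.90 Å for O2-C6 was 0.08 Å too short, which counts as a hit. The guess that this would be the shorter of the breaking bonds did not hold.

How far has each bond changed? A word on the measure comes before the answer: by bond order is meant the Wiberg bond order in the IAO basis, by charge the IAO charge, at B3LYP-D3(BJ)/def2-SVP on the data set's geometries. For the two breaking bonds the calculation says that C5-C3 stands at 25% of its change in bond order at the transition state, and O2-C6 stands at 85% of its change in bond order. For the two forming bonds it says that C6-C3 stands at 22% of its change in bond order, and C5-O2 stands at 67% of its change in bond order. The pair of bonds to O2 and the pair of bonds to C3 can be set side by side: C5-O2 is further along than C5-C3 at the transition state, and at the transition state, C6-C3 is less advanced than O2-C6.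

Do the charges show a separation? On O2 the calculation puts -0.37 e on O2 in the reactant as the data set optimised it and -0.41 e on O2 at the transition state. On C6 it puts 0.32 e on C6 in the reactant as the data set optimised it and 0.25 e on C6 at the transition state.

Where does the transition state stand overall? By the calculation, the four forming and breaking bonds have made 49% of their change in bond order on average.

The answer: a barrier of 65.0 kcal/mol in electronic energy at ωB97X-D3/def2-TZVP in the gas phase (above the reactant as the data set optimised it); a central transition state.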